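`[CH2:3]=[CH:8][CH:9]=[CH2:1].CO/[CH:5]=[CH:7]/[N+](=O)[O-]`

Six atoms make up the ring in which the bonds change at the saddle point of this step, C3, C8, C9, C1, C7 and C5, in the reaction `[CH2:3]=[CH:8][CH:9]=[CH2:1].CO/[CH:5]=[CH:7]/[N+](=O)[O-]>>CO[C@@H:5]1[CH2:3][CH:8]=[CH:9][CH2:1][C@H:7]1[N+](=O)[O-]`. The step drawn here, read from left to right, is a Diels-Alder reaction. The chain `[CH2:3]=[CH:8][CH:9]=[CH2:1]` has its methylene ends at C3 and C1, with C8 and C9 between them. In `CO/[CH:5]=[CH:7]/[N+](=O)[O-]`, C5 bears the methoxy group, C7 bears the nitro group, and a double bond joins the two. C3-C5 and C1-C7 are the new bonds. C8-C9 rises to a double bond, while C3-C8, C9-C1 and C5-C7 each drop to a single bond. The transition state has the exo shape.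

The saddle point and the minima on both sides were optimised at B3LYP-D3(BJ)/def2-SVP, and each other level in this account is a single point on those geometries. How high is the barrier at the geometry's own level? How far does that number differ when the basis set is exchanged, when the functional is exchanged, or when both are? Unless something else is named, an energy here is an electronic energy at B3LYP-D3(BJ)/def2-SVP in the gas phase, and a barrier is counted from the separated molecules.

With the basis set alone exchanged, in electronic energy in the gas phase, the change from B3LYP-D3(BJ)/def2-SVP to B3LYP-D3(BJ)/6-31G(d)//B3LYP-D3(BJ)/def2-SVP moves the barrier, counted from the separated molecules, by 0.6 kcal/mol, which counts as about the same. Another functional and another basis set enter at once in the next single point, where in electronic energy in the gas phase, the change from B3LYP-D3(BJ)/def2-SVP to PBE0-D3(BJ)/def2-TZVP//B3LYP-D3(BJ)/def2-SVP raises the barrier, counted from the separated molecules, by 1.2 kcal/mol. A third functional enters on the basis set of the preceding case, and in electronic energy in the gas phase, the change from B3LYP-D3(BJ)/def2-SVP to ωB97M-V/def2-TZVP//B3LYP-D3(BJ)/def2-SVP raises the barrier, counted from the separated molecules, by 6.6 kcal/mol. A fourth functional stands on the geometry's own basis set, where in electronic energy in the gas phase, the change from B3LYP-D3(BJ)/def2-SVP to ωB97X-D/def2-SVP//B3LYP-D3(BJ)/def2-SVP raises the barrier, counted from the separated molecules, by 3.7 kcal/mol. When that functional is kept and the basis set exchanged, in electronic energy in the gas phase, the change from B3LYP-D3(BJ)/def2-SVP to ωB97X-D/def2-TZVP//B3LYP-D3(BJ)/def2-SVP raises the barrier, counted from the separated molecules, by 7.8 kcal/mol.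

How high, then, is the barrier itself at each of these levels? The barrier in electronic energy above the separated molecules in the gas phase, always with the saddle point and the minima on both sides as optimised at B3LYP-D3(BJ)/def2-SVP, comes to 16.3 kcal/mol at B3LYP-D3(BJ)/def2-SVP, 15.7 kcal/mol at B3LYP-D3(BJ)/6-31G(d), 17.5 kcal/mol at PBE0-D3(BJ)/def2-TZVP, 22.9 kcal/mol at ωB97M-V/def2-TZVP, 20.0 kcal/mol at ωB97X-D/def2-SVP and 24.1 kcal/mol at ωB97X-D/def2-TZVP.

The product `CO[C@@H:5]1[CH2:3][CH:8]=[CH:9][CH2:1][C@H:7]1[N+](=O)[O-]` holds a ring of six carbon atoms, with the double bond at C8-C9, the methoxy group on C5 and the nitro group on C7. Where does it lie relative to the separated reactants? The list opens with a reaction energy in electronic energy between the separate, relaxed molecules of the two sides at B3LYP-D3(BJ)/def2-SVP in the gas phase that comes to -42.9 kcal/mol. With the basis set alone exchanged, the calculation gives a reaction energy in electronic energy between the separate, relaxed molecules of the two sides at B3LYP-D3(BJ)/6-31G(d)//B3LYP-D3(BJ)/def2-SVP in the gas phase that comes to -42.9 kcal/mol. The next single point brings a reaction energy in electronic energy between the separate, relaxed molecules of the two sides at PBE0-D3(BJ)/def2-TZVP//B3LYP-D3(BJ)/def2-SVP in the gas phase that comes to -46.5 kcal/mol. For the third functional the entry is a reaction energy in electronic energy between the separate, relaxed molecules of the two sides at ωB97M-V/def2-TZVP//B3LYP-D3(BJ)/def2-SVP in the gas phase that comes to -45.6 kcal/mol. The remaining pair of single points brings a reaction energy in electronic energy between the separate, relaxed molecules of the two sides at ωB97X-D/def2-SVP//B3LYP-D3(BJ)/def2-SVP in the gas phase that comes to -50.7 kcal/mol and a reaction energy in electronic energy between the separate, relaxed molecules of the two sides at ωB97X-D/def2-TZVP//B3LYP-D3(BJ)/def2-SVP in the gas phase that comes to -43.7 kcal/mol.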